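Question: how high is the barrier of the step `[H]/N=[CH:6]/[CH:4](N)[CH2:8][C:5](C)=O>>[H]/N=[CH:6]/[CH2:8][CH:4](N)[C:5](C)=O`, and what does its transition state look like?

The forecaster pictured a double shift on seeing these structures: C6 would migrate from C4 to C8, while C5 would migrate the opposite way, from C8 to C4. The forecaster assumed that both groups would move at once, through a four-centre arrangement with two partial bonds breaking and two forming. The forecaster argued that such an exchange should be intrinsically costly. It reasoned that the four-centre geometry would force each migrating carbon to bond to two partners at once with poor overlap. The forecaster thought that the pi systems on C5 and C6 could delocalize the partial bonds only modestly. It expected the amino group on C4 to help a little, since the nitrogen lone pair could donate into partial positive character on that carbon. The carbonyl and imine groups should likewise accept some density. The forecaster judged that this help would leave the uncatalysed thermal exchange a costly one.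

To the forecaster, the reactant and the product looked like close constitutional cousins, an amino group next to an imine against one next to a ketone. The step should then be near thermoneutral, and such a step should have a roughly symmetric, central transition state. The forecaster expected the two forming bonds to reach comparable partial lengths. It expected C4-C5 to be slightly shorter, because the amino-bearing carbon should be the better partner for the electrophilic carbonyl carbon.

The drawn structures fix what must change. C4 carries the amino group in both species, and C8 is the methylene carbon in both. In the reactant C4 is joined to the imine carbon C6 and C8 to the ketone carbon C5. In the product C4 is joined to C5 and C8 to C6. So C4-C5 and C8-C6 form, while C4-C6 and C8-C5 break.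

The calculation locates a saddle point with a single imaginary frequency of 861i cm-1, and there the reacting atoms form a ring of four atoms. As for the motion in that mode, of the stretching of the four forming and breaking bonds in the imaginary mode, C4-C6 makes up 37%, and of the stretching of the four forming and breaking bonds in the imaginary mode, C4-C5 makes up 32%.

Now the new bonds. The product holds C4-C5 measuring 1.53 Å at the product end of the path, and the saddle point has C4-C5 measuring 1.73 Å at the transition state. The forecast of 2.08 Å for C4-C5 is 0.35 Å longer than the calculated value. The other new bond has C8-C6 measuring 1.50 Å at the product end of the path, and the saddle point has C8-C6 measuring 1.65 Å at the transition state. The forecast of 2.15 Å for C8-C6 is 0.50 Å longer than the calculated value. The guess that C4-C5 would be the shorter of the two forming bonds does not hold. The bonds that break begin with C4-C6 measuring 1.51 Å at the reactant end of the path and C8-C5 measuring 1.52 Å. The saddle point holds C4-C6 measuring 1.72 Å at the transition state and C8-C5 measuring 1.62 Å.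

How far has each bond come? Charges are IAO charges and bond orders are Wiberg bond orders in the IAO basis. The forming pair carries a C4-C5 bond order of 0.57 at the transition state and a C8-C6 bond order of 0.71, and the breaking pair keeps a C4-C6 bond order of 0.59 and a C8-C5 bond order of 0.74. For the forming pair, C4-C5 has made 60% of its change in bond order, and C8-C6 has made 70% of its change in bond order. For the breaking pair, C4-C6 has made 40% of its change in bond order, and C8-C5 has made 25% of its change in bond order. The four forming and breaking bonds have made 49% of their change in bond order on average. The blind forecast that the transition state would be central holds: this is a central transition state. Within the ring, C8-C6 is further along than C4-C6 at the transition state, and along the path C8-C5 lags behind C8-C6. The path runs in one stage.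

The remaining question is the energy. Unless something else is named, an energy here is an electronic energy at B3LYP-D3(BJ)/def2-SVP in the gas phase, and a barrier is counted from the minimum at the reactant end of the path. The balance of the step is a -0.1 kcal/mol reaction energy in electronic energy between the minima at the two ends of the path at B3LYP-D3(BJ)/def2-SVP in the gas phase. Over the saddle point, the climb comes out as a barrier of 94.9 kcal/mol in electronic energy above the minimum at the reactant end of the path at M06-2X/def2-TZVP//B3LYP-D3(BJ)/def2-SVP in the gas phase. Next comes a barrier of 98.0 kcal/mol in electronic energy above the minimum at the reactant end of the path at ωB97M-V/def2-TZVP//B3LYP-D3(BJ)/def2-SVP in the gas phase. The third value is a barrier of 93.4 kcal/mol in electronic energy above the minimum at the reactant end of the path at B3LYP-D3(BJ)/def2-SVP in the gas phase. The blind forecast of 52.0 kcal/mol for the barrier in electronic energy above the minimum at the reactant end of the path at B3LYP-D3(BJ)/def2-SVP in the gas phase lies 41.4 kcal/mol under the calculated value.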